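`C[Si](C)(C)c1cc[c:7](-[c:4]2[n:9][o:5][c:2](=O)[o:1]2)cn1`

A pyridine ring with a trimethylsilyl group carries a five-membered dioxazolone ring. C7, a carbon of the pyridine, holds C4. In the dioxazolone, C4 is bonded to N9 and O1, N9 to O5, O5 to C2 and C2 to O1, and C2 also carries a carbonyl oxygen. The step as drawn is `C[Si](C)(C)c1cc[c:7](-[c:4]2[n:9][o:5][c:2](=O)[o:1]2)cn1>>C[Si](C)(C)c1cc[c:7]([N:9]=[C:4]=[O:1])cn1.O=[C:2]=[O:5]`. As drawn, from left to right, this step is a loss of carbon dioxide from a dioxazolone to an isocyanate (the Lossen type). As drawn, C7-N9 forms while C7-C4, N9-O5 and C2-O1 break. On the right-hand side N9, C4 and O1 make up the isocyanate group on C7, and C2 and O5 leave in carbon dioxide.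

From the structures alone, N9-O5 should be the weakest link of the ring. The forecaster reasoned that stretching it would open the ring and begin to turn the C2 end into carbon dioxide. The forecaster argued that C7-C4 could break usefully only once N9 had become electron-poor. The forecaster therefore expected N9-O5 to change ahead of C7-C4. The forecaster pictured a transition state midway between reactant and isocyanate, with N9-O5 largely broken and C7 only starting to lean toward N9. The forecaster inferred the height of the barrier from the moderate heating that such rings should need. The forecaster concluded that a single transition state would connect two stages, ring opening and then migration.

For the calculation, unless something else is named, an energy here is an electronic energy at B3LYP-D3(BJ)/def2-SVP in the gas phase, and a barrier is counted from the minimum at the reactant end of the path. The bond orders are of Wiberg's kind, in the IAO basis and the charges are IAO charges. The atoms to watch are C7 and N9, along with the ring bonds N9-O5 and C2-O1. 2% into the stretch of the path in which the bonds change, the electronic energy at B3LYP-D3(BJ)/def2-SVP in the gas phase stands at 11.4 kcal/mol above the minimum at the reactant end of the path; C7-N9 is 2.40 Å long (bond order 0.01), C7-C4 is 1.50 Å long (1.00), N9-O5 is 1.46 Å long (0.95), C2-O1 is 1.53 Å long (0.82).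

Where along this stretch does the transition state lie? The transition state lies at 37% of the stretch of the path in which the bonds change. The blind forecast that the transition state would be central holds: the four forming and breaking bonds have made 45% of their change in bond order at the transition state, on average: by that measure (under 40% early, over 60% late) it is central; where it lies on the way, in per cent of the stretch, is another measure. For the height of that saddle point, the calculation offers a barrier in electronic energy above the minimum at the reactant end of the path at ωB97M-V/def2-TZVP//B3LYP-D3(BJ)/def2-SVP in the gas phase that comes to 44.9 kcal/mol. The path's own profile has a barrier in electronic energy above the minimum at the reactant end of the path at B3LYP-D3(BJ)/def2-SVP in the gas phase that comes to 42.0 kcal/mol. The blind forecast of 32.0 kcal/mol for the barrier in electronic energy above the minimum at the reactant end of the path at B3LYP-D3(BJ)/def2-SVP in the gas phase came out 10.0 kcal/mol too low.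

Do the bonds change together or one after the other? The blind forecast that N9-O5 would change before C7-C4 along the path holds: along the path C7-C4 lags behind N9-O5. N9-O5 reaches half of its change at 30% of the stretch of the path in which the bonds change, and C7-C4 reaches half of its change at 62% of that stretch. And what of C2-O1, the other ring bond? Along the path C2-O1 changes before C7-C4. As for the shape of the path, the blind forecast that the path would run in two stages does not hold: along the path the bonds change in one stage.

Next, C7-N9 and C7-C4 are the bonds to watch. 99% into the stretch of the path in which the bonds change, the electronic energy at B3LYP-D3(BJ)/def2-SVP in the gas phase stands at 16.6 kcal/mol below the minimum at the reactant end of the path; C7-N9 is 1.44 Å long (bond order 0.93), C7-C4 is 2.04 Å long (0.08), N9-O5 is 2.74 Å long (0.00), C2-O1 is 2.57 Å long (0.01). At 99% of that stretch the path is not yet at its end: the energy there lies 29.8 kcal/mol above the minimum at the product end of the path. The step has a reaction energy in electronic energy between the minima at the two ends of the path at B3LYP-D3(BJ)/def2-SVP in the gas phase that comes to -46.4 kcal/mol.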